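The forecaster thought first of a methyl group handed from nitrogen to carbon over a three-atom frame. The reactant `C=[C:6]=[CH:3][NH:4][CH3:1]` carries that methyl group, C1, on the amine nitrogen N4. N4 is bonded to C3, and C3 is bonded to the central allene carbon C6. In the product `[H]/[N:4]=[CH:3]/[C:6](=C)[CH3:1]` the methyl group stands on C6. Between the two drawn structures C1-N4 breaks and C1-C6 forms. C6-C3 drops to a single bond, and C3-N4 rises to a double bond. The reacting atoms C1, N4, C3 and C6 form a ring of four atoms at the transition state.

The forecaster reasoned that the methyl carbon would have to be partly bonded to both N4 and C6 within this tight ring. It reasoned that a migrating alkyl group could not keep good overlap with both termini through one face. The methyl group would then have to twist toward inversion or accept poor overlap, and the forecaster expected a barrier above usual pericyclic values in either case. On the position of the transition state, the forecaster argued that replacing the cumulated allene by an alkene conjugated with an imine should release energy. That release was expected to pull the transition state toward the reactant side. The forecaster judged that the constraint of the ring would keep the two partial bonds alike in length, so it expected a central transition state. The forming bond C1-C6 was expected to be long and stretched. The forecaster thought that the breaking bond C1-N4 should be the shorter of the two because nitrogen is the smaller atom.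

The saddle point and the energies are the RGD1 data set's: electronic energies at B3LYP-D3/TZVP in the gas phase, each side as the set optimised it. The set assigned the saddle point to this reaction with a trained classifier and reports no path followed from it at a DFT level. Bond orders (Wiberg, IAO basis) and IAO charges are ours, at B3LYP-D3(BJ)/def2-SVP on the set's geometries. The set lists the step the other way round, so the barrier at the set's level is counted from the set's energies of the saddle point and of the side told here as the reactant.

The geometry of the four-atom ring comes before the energies. At the breaking bond the optimised saddle point has C1-N4 at 2.10 Å at the transition state. The forecast of 2.00 Å for C1-N4 is 0.10 Å shorter than the calculated value and counts as a hit. The new carbon-carbon contact appears in the same structure as C1-C6 at 2.36 Å. For this distance, the forecast of 2.10 Å for C1-C6 is 0.26 Å shorter than the calculated value.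

The bond orders describe the same picture in another measure. The methyl carbon keeps a C1-N4 bond order of 0.45 and has a C1-C6 bond order of 0.43. The frame beneath it shows a C6-C3 bond order of 1.34 and a C3-N4 bond order of 1.63. Expressed as shares of the whole change, C1-N4 has made 56% of its change in bond order, and C1-C6 has made 42% of its change in bond order. On average the two forming and breaking bonds stand at 49% of their change in bond order. As to where the saddle point lies between the two sides: the blind forecast that the transition state would be central holds: the saddle point is central.

The energies remain. The calculation gives a reaction energy of -23.7 kcal/mol. The way back meets a reverse barrier above the product that comes to 100.1 kcal/mol. In the forward direction the methyl shift faces a 76.3 kcal/mol barrier above the reactant. Here the blind forecast of 50.0 kcal/mol for the barrier lies 26.3 kcal/mol under the calculated value.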